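`N/[CH:9]=[CH:5]\C[CH:8]=[O:7]`

The bonds change within a ring of four atoms at the saddle point: C9, C5, C8 and O7. In the reactant `N/[CH:9]=[CH:5]\C[CH:8]=[O:7]` these atoms belong to two separate double bonds of one chain. C9 carries the amino group and is doubly bonded to C5; a methylene group links C5 to the aldehyde carbon C8, which is doubly bonded to O7.

What has to happen for the product `N[C@@H:9]1[O:7][C@@H:8]2C[C@@H:5]21` to appear? Two bonds form. C8-C5 closes between the aldehyde carbon and the alkene carbon next to the methylene group, and C9-O7 closes between the carbon bearing the amino group and the oxygen. C9-C5 drops to a single bond, and C8-O7 drops to a single bond as well.

What rings does the drawn product hold? C5, the methylene carbon and C8 make a ring of three carbons. C9, O7, C8 and C5 make a ring of four members with one oxygen in it, and the two rings share the C8-C5 bond.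

Where do the geometries come from? The saddle point and the minima on either side of it were optimised at B3LYP-D3(BJ)/def2-SVP in the gas phase, and every other level was applied as a single point to those structures. For the energies one convention is needed: what follows is electronic energy at B3LYP-D3(BJ)/def2-SVP in the gas phase wherever nothing else is named, with each barrier counted from the minimum at the reactant end of the path.

How high is the climb from the open chain to the saddle point at the level of the geometries? The optimised structures yield a barrier of 62.9 kcal/mol in electronic energy above the minimum at the reactant end of the path at B3LYP-D3(BJ)/def2-SVP in the gas phase.

What does the dispersion term contribute to that number? Taking it out leaves a barrier of 62.6 kcal/mol in electronic energy above the minimum at the reactant end of the path at B3LYP/def2-SVP//B3LYP-D3(BJ)/def2-SVP in the gas phase. As for the difference, at B3LYP-D3(BJ)/def2-SVP, in electronic energy, the D3(BJ) dispersion term moves the barrier, counted from the minimum at the reactant end of the path, by 0.3 kcal/mol, which counts as about the same.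

What do the two levels with the other basis set give for the same climb? One of them finds a barrier of 61.3 kcal/mol in electronic energy above the minimum at the reactant end of the path at M06-2X/def2-TZVP//B3LYP-D3(BJ)/def2-SVP in the gas phase. From the other comes a barrier of 60.9 kcal/mol in electronic energy above the minimum at the reactant end of the path at ωB97M-V/def2-TZVP//B3LYP-D3(BJ)/def2-SVP in the gas phase.

Where does the bicyclic product lie against the open chain? At the level of the geometries the calculation gives a reaction energy in electronic energy between the minima at the two ends of the path at B3LYP-D3(BJ)/def2-SVP in the gas phase that comes to 34.7 kcal/mol. The variant lacking the dispersion term has a reaction energy in electronic energy between the minima at the two ends of the path at B3LYP/def2-SVP//B3LYP-D3(BJ)/def2-SVP in the gas phase that comes to 33.9 kcal/mol. The next level in the series shows a reaction energy in electronic energy between the minima at the two ends of the path at M06-2X/def2-TZVP//B3LYP-D3(BJ)/def2-SVP in the gas phase that comes to 27.4 kcal/mol, and the final one shows a reaction energy in electronic energy between the minima at the two ends of the path at ωB97M-V/def2-TZVP//B3LYP-D3(BJ)/def2-SVP in the gas phase that comes to 28.7 kcal/mol.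

How does the barrier move against the geometry's own level? For one of the two single-point levels, set against B3LYP-D3(BJ)/def2-SVP, M06-2X/def2-TZVP//B3LYP-D3(BJ)/def2-SVP lowers the barrier, counted from the minimum at the reactant end of the path, by 1.6 kcal/mol, both in electronic energy in the gas phase. For the remaining level, set against B3LYP-D3(BJ)/def2-SVP, ωB97M-V/def2-TZVP//B3LYP-D3(BJ)/def2-SVP lowers the barrier, counted from the minimum at the reactant end of the path, by 2.0 kcal/mol, both in electronic energy in the gas phase.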